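Which bonds change in the step `COC(OC)[C:9]1=[CH:5][CH:1]=[CH:4][C@@H:7]1[B:3](C)C>>COC(OC)[C@@:9]1([B:3](C)C)[CH:5]=[CH:1][CH:4]=[CH:7]1`, and how high is its barrier?

Two groups sit on neighbouring atoms of a five-membered carbon ring. C7, the one saturated ring carbon of the reactant, carries a hydrogen and a dimethylboryl group, whose boron atom is B3. C9, the ring neighbour of C7, is an alkene carbon and carries a dimethoxymethyl group, a carbon with one hydrogen and two methoxy groups. The remaining ring atoms, C5, C1 and C4, each bear one hydrogen. The reactant is thus a cyclopentadiene with its double bonds at C9-C5 and C1-C4 and a single bond at C5-C1.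

As drawn, from left to right, this step is a [1,5]-sigmatropic shift of a boryl group around a cyclopentadiene ring.

The boryl group passes to the adjacent ring atom, and the receiving atom, C9, is the one that carries the dimethoxymethyl group. The bond B3-C7 breaks and the bond B3-C9 forms. B3 has three carbon neighbours on each side of the arrow: two methyl carbons and one ring carbon. Within the ring, C9-C5 drops to a single bond and C1-C4 drops to a single bond. C5-C1 rises to a double bond and C7-C4 rises to a double bond. The product `COC(OC)[C:9]1([B:3](C)C)[CH:5]=[CH:1][CH:4]=[CH:7]1` is a new cyclopentadiene whose saturated ring carbon is C9, now bearing the dimethylboryl group and the dimethoxymethyl group, with C7 now an alkene carbon that bears its hydrogen.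

Gas phase, electronic energies, barriers from the reactant at its lowest located minimum; the geometries come from B3LYP-D3(BJ)/def2-SVP. At B3LYP-D3(BJ)/def2-SVP this step's barrier is 8.1 kcal/mol, at ωB97M-V/def2-TZVP 6.6 kcal/mol: a move by -1.5 kcal/mol. The 38 steps of its class computed alike show -1.2 kcal/mol in the median for that change, eight of ten between -2.2 kcal/mol and -0.5 kcal/mol: this step lies inside that span. Add the class's median to a barrier at B3LYP-D3(BJ)/def2-SVP: in eight of ten or more of these steps the sum lay within 1.0 kcal/mol of the barrier at ωB97M-V/def2-TZVP; on a next step of the class allow for as much. For this step the sum is 6.9 kcal/mol and the barrier at ωB97M-V/def2-TZVP 6.6 kcal/mol: 0.3 kcal/mol apart, within the allowance; taken as it is, the barrier at B3LYP-D3(BJ)/def2-SVP misses that at ωB97M-V/def2-TZVP by 1.5 kcal/mol; this step is itself among the 38 steps counted.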